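The bonds to make and break can be read off the drawing: `C=C[C:6](C)=[C:5]=O.C1[CH:4]=[CH:9]1>>C=C[C@:6]1(C)[C:5](=O)[C@H:4]2C[C@@H:9]12`. The step drawn here, read from left to right, is a [2+2] cycloaddition of a ketene with an alkene to a cyclobutanone. Two bonds form, C6-C9 and C5-C4. C6-C5 drops to a single bond, and so does C4-C9. The ketene `C=C[C:6](C)=[C:5]=O` has the oxygen on C5, which is double-bonded to C6. C6 bears a methyl group and a vinyl group and has no hydrogen. The alkene `[CH:9]1=[CH:4]C1` is a cyclopropene: C4 and C9 are its doubly bonded ring carbons, each with one hydrogen, and a methylene carbon bridges them. The new ring in the product is a cyclobutanone, and it shares one edge with the three-membered ring. C5 is now a ketone carbon, and C6 is a quaternary carbon.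

Both barriers are electronic energies in the gas phase, counted from the separated molecules, on geometries from B3LYP-D3(BJ)/def2-SVP. This step's barrier is 22.3 kcal/mol at B3LYP/def2-SVP and 16.1 kcal/mol at B3LYP-D3(BJ)/def2-SVP: it moves by -6.2 kcal/mol. Of its class 76 steps are computed alike: for them that move has a median of -6.1 kcal/mol, and eight of ten lie between -7.0 kcal/mol and -5.2 kcal/mol: this step lies inside that span. Take the barrier at B3LYP/def2-SVP of a next step computed alike and add the median of its class; the barrier at B3LYP-D3(BJ)/def2-SVP should lie within 0.9 kcal/mol of that: the sum lay that near in eight of ten or more of the steps counted. This step's own barriers, 22.3 kcal/mol at B3LYP/def2-SVP and 16.1 kcal/mol at B3LYP-D3(BJ)/def2-SVP, differ by 6.2 kcal/mol; with the median added the sum reads 16.2 kcal/mol and misses by 0.1 kcal/mol: within the allowance. The 76 steps counted include this step.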